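What the forecaster had: the two structures, the bonds that change, the level, the medium and the question asked. What it lacked: every number of the calculation, meaning no energy, no length and no bond order. The reaction as drawn is `CC(C)O[C:9](=[O:5])[CH:4]=[C:6]=[O:7].COC(=O)[CH:8]=[O:3]>>COC(=O)[C@H:8]1[O:5][C:9](OC(C)C)=[CH:4][C:6](=[O:7])[O:3]1`.

The step drawn here, read from left to right, is a [4+2] cycloaddition of an alpha-oxoketene with a carbonyl compound to a 1,3-dioxin-4-one.

Partner A is `CC(C)O[C:9](=[O:5])[CH:4]=[C:6]=[O:7]`, which bears C4, O5, C6, O7 and C9, and partner B is `COC(=O)[CH:8]=[O:3]`, which bears O3 and C8.

Start with partner A. C9 carries the isopropoxy group and a double bond to O5, and it is joined to C4. C4 holds one hydrogen and a double bond to C6, and C6 has a double bond to O7, which makes up the ketene end. Now partner B: C8 holds one hydrogen, the methyl ester group and a double bond to O3. Two bonds form, O5-C8 and C6-O3. Walking around the new ring gives O5, C9, C4, C6, O3, C8 and back to O5. The product ring has six members. Along the way O5-C9 drops to a single bond, C9-C4 rises to a double bond, C4-C6 drops to a single bond and C8-O3 drops to a single bond. C6 keeps O7 as a carbonyl oxygen, and C8 keeps its hydrogen and its ester group.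

What would someone with only these drawings say? The forecaster pictured the chain from O5 to C6 as the four-atom part and the aldehyde of partner B as the two-atom part. It reasoned that the central ketene carbon C6 should be strongly electrophilic and that the aldehyde oxygen O3 should attack it. It judged O5 a weak nucleophile that would commit only once charge built at C6 had flowed along the chain. The forecaster pictured C8 as electrophilic through its own ester group. From this it expected C6-O3 to be advanced at the transition state and O5-C8 to be only beginning. The forecaster thought that the ester group would also make the aldehyde a good partner and keep the barrier low. The forecaster concluded that the transition state would be early, and it guessed a value for the barrier and for each forming distance.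

Now to the computed path. The path has a single stage. This saddle point is s-cis: the non-reacting carbonyl group on C8 has its oxygen on the same side of its bond to C8 as the double bond C8-O3. The optimised structure has O5-C8 at 2.04 Å at the transition state; the forecast of 2.40 Å for O5-C8 came out 0.36 Å too long. The second forming bond stands at C6-O3 at 1.94 Å, and the forecast of 1.80 Å for C6-O3 came out 0.14 Å too short, which counts as a hit. The path ends with O5-C8 at 1.42 Å at the product end of the path and C6-O3 at 1.41 Å.

Lengths alone give a rough feel, so bond orders are next. Here by bond order is meant the Wiberg bond order in the IAO basis, by charge the IAO charge, at B3LYP-D3(BJ)/def2-SVP. On the two forming bonds, the bond order of O5-C8 at the transition state, 0.25, and that of C6-O3, 0.30, are about the same. O5-C8 stands at 25% of its change in bond order at the transition state, and C6-O3 stands at 32% of its change in bond order. On average the two forming bonds stand at 29% of their change in bond order. The blind forecast that the transition state would be early holds: this is an early transition state.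

The remaining bonds of the ring belong in these notes too. Partner A shows a bond order of 1.18 for C9-C4 at the transition state, a bond order of 1.45 for C4-C6 and a bond order of 1.50 for O5-C9. On partner B the carbonyl bond has a bond order of 1.64 for C8-O3. The carbonyl bond at the ketene end has a bond order of 2.01 for C6-O7.

For the frontier orbitals of the separated partners, the gap from the HOMO of partner B to the LUMO of partner A at B3LYP-D3(BJ)/def2-SVP, 5.8 eV, is larger than the gap from the HOMO of partner A to the LUMO of partner B at B3LYP-D3(BJ)/def2-SVP, 4.7 eV.

Energies come last. Barriers are counted from the separated molecules; unless something else is named they are given in electronic energy with zero-point energy, in the gas phase, at PBE0-D3(BJ)/def2-TZVP//B3LYP-D3(BJ)/def2-SVP. Bending each partner into its saddle-point shape has a price: the electronic distortion energy of partner A at B3LYP-D3(BJ)/def2-SVP in the gas phase, 16.2 kcal/mol, is larger than that of partner B, 3.7 kcal/mol. Against that cost stands an electronic interaction energy of -19.8 kcal/mol between the two distorted partners at the transition state at B3LYP-D3(BJ)/def2-SVP in the gas phase. Across the whole step the calculation has a reaction energy in electronic energy with zero-point energy between the separate, relaxed molecules of the two sides at PBE0-D3(BJ)/def2-TZVP//B3LYP-D3(BJ)/def2-SVP in the gas phase that comes to -19.7 kcal/mol. For the climb itself it arrives at a 4.9 kcal/mol barrier in electronic energy with zero-point energy above the separated molecules at PBE0-D3(BJ)/def2-TZVP//B3LYP-D3(BJ)/def2-SVP in the gas phase. The blind forecast of 8.0 kcal/mol for the barrier in electronic energy with zero-point energy above the separated molecules at PBE0-D3(BJ)/def2-TZVP//B3LYP-D3(BJ)/def2-SVP in the gas phase came out 3.1 kcal/mol too high.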